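The bonds that have to change are read off the atom labels in `C[C:4]1(C)[NH:8][C:5](O)(O)[CH2:2]1>>O[C:5](O)=[CH2:2].C[C:4](C)=[NH:8]`. The steps of its class are taken from two public data sets and computed anew: those in which the same pattern of bonds between the same elements forms, breaks and changes in order. The reactant `C[C:4]1(C)[CH2:2][C:5](O)(O)[NH:8]1` is an azetidine, a saturated ring of four atoms in which N8 is bonded to C4 and C5, and C2 links C5 to C4. C4 carries two methyl groups and C5 carries two hydroxyl groups. Neither of these carbons bears a hydrogen, whereas C2 is a methylene carbon with two hydrogens and N8 bears one hydrogen. C5 is therefore bonded to three heteroatoms: N8 and the two hydroxyl oxygens. Every species on both sides of the reaction is neutral, with no formal charge on any atom. Two ring bonds have to break, and they share no atom. C4-C2 joins the carbon with the methyl groups to the methylene carbon, and C5-N8 joins the carbon with the hydroxyl groups to the nitrogen. The other two ring bonds stay in place: C5-C2 rises to a double bond, and C4-N8 rises to a double bond. No pair of atoms that is unbonded in the reactant becomes bonded. At the saddle point, the reacting atoms C2, C4, N8 and C5 form a ring of four atoms. The methyl groups, the hydroxyl groups and the hydrogens stay on the atoms that carry them in the reactant. One ring gives two open molecules: `[CH2:2]=[C:5](O)O`, an alkene with both hydroxyl groups on C5, and `C[C:4](C)=[NH:8]`, the imine of acetone, with both methyl groups on C4. Both barriers are electronic energies in the gas phase, counted from the minimum at the reactant end of the path, on geometries from B3LYP-D3(BJ)/def2-SVP. The barrier of this step: 66.2 kcal/mol at B3LYP/def2-SVP; 65.3 kcal/mol at B3LYP-D3(BJ)/def2-SVP; the move, -0.9 kcal/mol. In its class, 85 steps computed alike, the same change comes to -0.5 kcal/mol in the median and to between -0.8 kcal/mol and +0.1 kcal/mol in eight of ten: this step lies under the lower end of that span. A small median move, -0.5 kcal/mol: what counts on a next step of this class computed alike is the allowance, 0.6 kcal/mol around the barrier at B3LYP/def2-SVP with the median added: it held in eight of ten or more of these steps. This step's own sum, 65.7 kcal/mol, misses its barrier at B3LYP-D3(BJ)/def2-SVP by 0.4 kcal/mol: within the allowance; that allowance is the span's longer side: a step can lie beyond the nearer end of the span and within the allowance; taken as it is, the barrier at B3LYP/def2-SVP misses that at B3LYP-D3(BJ)/def2-SVP by 0.9 kcal/mol; this step is one of the 85 steps counted.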